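Start from what the drawing can vouch for, and from nothing else: `CO[C:5]#[CH:3].C1CC1O[BH:2]OC1CC1>>CO[C:5](=[CH2:3])[B:2](OC1CC1)OC1CC1`. In `CO[C:5]#[CH:3]`, C5 bears a methoxy group, C3 bears one hydrogen of its own, and a triple bond joins the two carbons. In `C1CC1O[BH:2]OC1CC1`, B2 bears two cyclopropyloxy groups and H2. On the other side of the arrow, in `CO[C:5](=[CH2:3])[B:2](OC1CC1)OC1CC1`, C5 holds the methoxy group, B2 and a double bond to C3, and C3 holds the former H2 beside its own hydrogen. Two bonds form, C5-B2 and C3-H2, and one breaks, B2-H2. C5-C3 is drawn triple on one side and double on the other. H2 is the one atom that changes partner, from B2 to C3, and B2 gains C5 as a new neighbour.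

The step drawn here, read from left to right, is a hydroboration of an alkyne by a free monomeric borane, boron and hydrogen adding to one side over four centres.

A drawing lists partners and stops there. Every claim on the path has to come from the calculation. Unless something else is named, an energy here is an electronic energy at B3LYP-D3(BJ)/def2-SVP in the gas phase, and a barrier is counted from the complex of the two partners. The bond orders are of Wiberg's kind, in the IAO basis.

How far apart do C5 and B2 stand, and C3 and H2? At 2% of the stretch of the path in which the bonds change the electronic energy at B3LYP-D3(BJ)/def2-SVP in the gas phase is 13.3 kcal/mol above the complex of the two partners, with C5-B2 at 2.32 Å (bond order 0.14), C3-H2 at 2.36 Å (0.00), B2-H2 at 1.21 Å (0.92).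

Where does the transition state lie? The transition state comes at 50% of the stretch of the path in which the bonds change. And by the measure of bond order, how far have C5-B2, C3-H2 and B2-H2 come there? The three forming and breaking bonds have made 37% of their change in bond order at the transition state, on average: by that measure (under 40% early, over 60% late) it is early; where it lies on the way, in per cent of the stretch, is another measure.

How high is that transition state? The calculation arrives at a 33.8 kcal/mol barrier in electronic energy above the complex of the two partners at B3LYP-D3(BJ)/def2-SVP in the gas phase. Beside it stands a 35.1 kcal/mol barrier in electronic energy above the complex of the two partners at ωB97M-V/def2-TZVP//B3LYP-D3(BJ)/def2-SVP in the gas phase.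

The path runs in one stage. That statement leaves the sceptic's sharper point open. Do C5-B2, C3-H2 and B2-H2 change together, or one after the other? Along the path C3-H2 lags behind C5-B2, and along the path C5-B2 changes before B2-H2. Where along the stretch does each of those bonds reach the middle of its change? C5-B2 reaches half of its change at 43% of the stretch of the path in which the bonds change, C3-H2 reaches half of its change at 63% of that stretch, and B2-H2 reaches half of its change at 60% of that stretch.

What is left of B2-H2 near the close of the stretch, and how short has C3-H2 become? At 96% of the stretch of the path in which the bonds change the electronic energy at B3LYP-D3(BJ)/def2-SVP in the gas phase is 12.5 kcal/mol below the complex of the two partners, with C5-B2 at 1.53 Å (bond order 0.89), C3-H2 at 1.11 Å (0.88), B2-H2 at 1.93 Å (0.06). The point at 96% of that stretch is not the path's end: its energy stands 36.5 kcal/mol above the minimum at the product end of the path. The calculation gives a reaction energy of -49.0 kcal/mol in electronic energy between the minima at the two ends of the path at B3LYP-D3(BJ)/def2-SVP in the gas phase.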